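The ring of atoms in which the bonds change exists only at the saddle point of this reaction: `CN(C)C(=O)[C@H:8]([CH3:7])[O:5][C:1](C(F)(F)F)=[O:6]>>CN(C)C(=O)[CH:8]=[CH2:7].FC(F)(F)[C:1](=[O:5])[OH:6]`.

The step drawn here, read from left to right, is an ester pyrolysis (syn elimination of an acid from a carboxylic or carbonic ester).

Which atoms make up that ring? At the saddle point it has six members: H7, O6, C1, O5, C8 and C7. Going round it, H7 meets O6, O6 is joined to C1, C1 to O5, O5 to C8, C8 to C7, and C7 closes the circuit back to the former H7.

What are the molecules at its two ends? The reactant `[CH3:7][C@H:8]([O:5][C:1](=[O:6])C(F)(F)F)C(=O)N(C)C` is an ester of trifluoroacetic acid. Its oxygen O5 links the acyl carbon C1 to the carbon C8, and O6 is the carbonyl oxygen on C1. The products are the unsaturated amide `C=CC(=O)N(C)C` and the free acid `O=C(O)C(F)(F)F`.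

Which bonds are made and which are lost? One bond forms: H7-O6 is the new bond, and it gives the acid its hydroxyl group. Two bonds break. H7-C7 breaks, which takes a hydrogen from the methyl carbon, and C8-O5 breaks, which parts the acid from the amide.

Which bonds change their order? C7-C8 rises to a double bond, and this is the carbon-carbon double bond of the amide product. O5-C1 rises to a double bond as well, while C1-O6 drops to a single bond. The two oxygens on C1 trade their roles: the one that linked the ester becomes the carbonyl oxygen of the acid, and the former carbonyl oxygen becomes the hydroxyl oxygen.

What stands on the reacting atoms? C8 is a stereocentre as drawn, and it bears one hydrogen, O5, C7 and the carbonyl carbon of the dimethylamide group. C7 is a methyl carbon: it bears H7, two further hydrogens and nothing else beside C8. C1 bears the trifluoromethyl group. In the amide product the dimethylamide group stands on C8, and C7 is a methylene end.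

At B3LYP-D3(BJ)/def2-SVP in the gas phase: electronic energies, counted from the minimum at the reactant end of the path; a bond's progress is the share made of its change in Wiberg bond order between the path's two ends. The step has a barrier of 42.6 kcal/mol and a reaction energy of +2.1 kcal/mol. The saddle point has H7-O6 at 1.39 Å (bond order 0.30), H7-C7 at 1.26 Å (bond order 0.52) and C8-O5 at 2.13 Å (bond order 0.26).

At the saddle point the three forming and breaking bonds have come 53% of their way on the mean; its class, 208 steps computed alike, has a median of 53%, with eight of ten from 50% to 55%: this step lies inside that span. Halved at the median of their reaction energies, +8.8 kcal/mol, these steps show a median of 52% at the saddle points of the less uphill half and of 53% in the other half: within a point of each other: in this class the two halves do not part; this step is of the less uphill half. Three classes computed alike, in the order of their median reaction energies, each with that median and with the median of how far the bonds have come at its saddle points: a hydroboration of an alkyne by a free monomeric borane, boron and hydrogen adding to one side over four centres, 52 steps: -48.6 kcal/mol, 28%; a [4+2] cycloaddition of an alpha-oxoketene with a carbonyl compound to a 1,3-dioxin-4-one, 136 steps: -22.6 kcal/mol, 24%; this step's class, 208 steps: +8.8 kcal/mol, 53%. Eight of ten or more of the steps of this step's class keep within 3 points of its median; allow for as much on a next step of the class.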